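`C[O:1][C:6]Cl.C[Si](C)(C)C[SiH3:7]`

The carbon C6 in `C[O:1][C:6]Cl` is drawn with two bonds, one to a chlorine and one to the oxygen O1, and O1 carries a methyl group. The partner `C[Si](C)(C)C[SiH3:7]` has a silicon, Si7, that bears three hydrogens, among them H7, and a methylene group; that methylene group leads on to a second silicon with three methyl groups. The product as drawn is `C[Si](C)(C)C[SiH2:7][C@H:6](Cl)[O:1]C`. Here C6 has four neighbours: the chlorine, O1, Si7 and the former H7. Si7 keeps two hydrogens and its methylene group. Comparing the two sides, C6-Si7 forms, C6-H7 forms and Si7-H7 breaks. Two bonds therefore form at C6, and one breaks at Si7. The step drawn here, read from left to right, is an insertion of a singlet carbene into the Si-H bond of a hydrosilane.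

How high does the saddle point on this path lie? Does that height change when the same structures are taken to other levels of theory? What energy separates the two ends of the path? Each question calls for an agreed way of counting. Unless something else is named, an energy here is an electronic energy at ωB97M-V/def2-TZVP on geometries from B3LYP-D3(BJ)/def2-SVP in the gas phase and a barrier is counted from the separated molecules. On this basis the step has a barrier that comes to 7.5 kcal/mol above the separated molecules, in electronic energy at ωB97M-V/def2-TZVP//B3LYP-D3(BJ)/def2-SVP in the gas phase.

This is one way of quoting the height of the saddle point, and the geometries can be kept while the energy method is exchanged. Level after level on the same structures (the saddle point and the minima on both sides, from B3LYP-D3(BJ)/def2-SVP), the barrier in electronic energy above the separated molecules in the gas phase reads 5.0 kcal/mol at B3LYP-D3(BJ)/def2-SVP, 7.0 kcal/mol at M06-2X/def2-TZVP, 6.8 kcal/mol at ωB97X-D/def2-SVP and 7.5 kcal/mol at ωB97M-V/def2-TZVP. The level that supplied the geometries then serves as the reference for each comparison. Going from B3LYP-D3(BJ)/def2-SVP to M06-2X/def2-TZVP//B3LYP-D3(BJ)/def2-SVP, in electronic energy in the gas phase, raises the barrier, counted from the separated molecules, by 2.0 kcal/mol. Likewise, going from B3LYP-D3(BJ)/def2-SVP to ωB97X-D/def2-SVP//B3LYP-D3(BJ)/def2-SVP, in electronic energy in the gas phase, raises the barrier, counted from the separated molecules, by 1.8 kcal/mol.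

There remains the destination of the step, the product with its new bonds at C6. The path has a -56.9 kcal/mol reaction energy between the minima at the two ends of the path, in electronic energy at B3LYP-D3(BJ)/def2-SVP in the gas phase. The calculation also finds a -56.9 kcal/mol reaction energy between the minima at the two ends of the path, in electronic energy at ωB97M-V/def2-TZVP//B3LYP-D3(BJ)/def2-SVP in the gas phase.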